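I start with what is drawn: `C1CC1[N+:2](=[CH2:6])[O-:3].C[C:1](C)=[CH:9]C(=O)C(F)(F)F>>C[C:1]1(C)[CH2:6][N:2](C2CC2)[O:3][C@@H:9]1C(=O)C(F)(F)F`. N2 carries a cyclopropyl group and is double-bonded to C6, a methylene end. N2 also holds O3, the oxygen with the formal negative charge, and N2 has the formal positive charge. On the other molecule, C1 bears two methyl groups. C9 bears one hydrogen and the trifluoroacetyl group, and C1 and C9 share the double bond. The step drawn here, read from left to right, is a 1,3-dipolar cycloaddition of a nitrone to an alkene.

I commit to the bond changes. C6-C1 forms. O3-C9 forms. C6-N2 drops to a single bond, and C1-C9 drops to a single bond. The product holds a ring of five atoms: C1, C6, N2, O3 and C9. The transition state on this path is exo, with the carbonyl of the trifluoroacetyl group s-cis to the reacting C1-C9 double bond.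

What should the climb cost? The forecaster reasoned that the carbonyl on C9, with its trifluoromethyl group, should lower the alkene's empty orbital toward the nitrone's filled one. It expected that match to ease the barrier. The forecaster thought the nitrone, with nothing on C6, would be a fairly reactive dipole. The forecaster argued that the two methyl groups on C1 would work against all this. It judged that the barrier would come from balancing the match against that substituted carbon.

And the far end of the path? The forecaster reasoned that two pi bonds traded for two sigma bonds should make the step clearly downhill. It expected the new quaternary centre and the lost conjugation between alkene and carbonyl to take back some of that gain.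

Now I need an energy, and I fix the frame: the setting, unless another is named: electronic energy, ωB97M-V/def2-TZVP//B3LYP-D3(BJ)/def2-SVP, the gas phase, with a barrier measured from the separated molecules. How high is the saddle point? The calculation gives an 11.7 kcal/mol barrier in electronic energy above the separated molecules at ωB97M-V/def2-TZVP//B3LYP-D3(BJ)/def2-SVP in the gas phase. The blind forecast of 19.0 kcal/mol for the barrier in electronic energy above the separated molecules at ωB97M-V/def2-TZVP//B3LYP-D3(BJ)/def2-SVP in the gas phase proved 7.3 kcal/mol too high.

Next question: where does the count start? The two partners also form a complex. Seen from that complex, the saddle point stands at a 20.1 kcal/mol barrier in electronic energy above the complex of the two partners at ωB97M-V/def2-TZVP//B3LYP-D3(BJ)/def2-SVP in the gas phase. I want the distance between the two zeros next, on the geometry's own method. Counted from the complex of the two partners the barrier in electronic energy at B3LYP-D3(BJ)/def2-SVP in the gas phase is 12.1 kcal/mol higher than counted from the separated molecules. The depth of the complex is no sharp number here: in a double-zeta basis close partners borrow each other's basis functions, and that lowers both the complex and the transition state by a few kcal/mol against the separated molecules.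

Now I hold the geometries fixed and change only the method. Across the methods, the barrier in electronic energy above the separated molecules in the gas phase, always with the saddle point and the minima on both sides as optimised at B3LYP-D3(BJ)/def2-SVP, comes to 5.1 kcal/mol at B3LYP-D3(BJ)/def2-SVP, 14.6 kcal/mol at B3LYP/6-31G(d), 12.3 kcal/mol at M06-2X/def2-TZVP, 8.1 kcal/mol at PBE0-D3(BJ)/def2-TZVP and 11.7 kcal/mol at ωB97M-V/def2-TZVP. I take the shifts one by one. With B3LYP-D3(BJ)/def2-SVP as the reference, B3LYP/6-31G(d)//B3LYP-D3(BJ)/def2-SVP gives a barrier, counted from the separated molecules, that is 9.5 kcal/mol higher, in electronic energy in the gas phase. Then, with B3LYP-D3(BJ)/def2-SVP as the reference, M06-2X/def2-TZVP//B3LYP-D3(BJ)/def2-SVP gives a barrier, counted from the separated molecules, that is 7.2 kcal/mol higher, in electronic energy in the gas phase. Next, with B3LYP-D3(BJ)/def2-SVP as the reference, PBE0-D3(BJ)/def2-TZVP//B3LYP-D3(BJ)/def2-SVP gives a barrier, counted from the separated molecules, that is 3.0 kcal/mol higher, in electronic energy in the gas phase.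

I keep the geometry's own method and change the surroundings. Four continuum models remain. First, at B3LYP-D3(BJ)/def2-SVP, in electronic energy, a conductor-like polarizable continuum model of acetonitrile in place of the gas phase moves the barrier, counted from the separated molecules, by 0.7 kcal/mol: the two values count as about the same. Second, at B3LYP-D3(BJ)/def2-SVP, in electronic energy, the SMD (solvation model based on density) continuum model of acetonitrile in place of the gas phase moves the barrier, counted from the separated molecules, by 0.3 kcal/mol: the two values count as about the same. Third, at B3LYP-D3(BJ)/def2-SVP, in electronic energy, a conductor-like polarizable continuum model of toluene in place of the gas phase moves the barrier, counted from the separated molecules, by 0.5 kcal/mol: the two values count as about the same. Fourth, at B3LYP-D3(BJ)/def2-SVP, in electronic energy, the SMD (solvation model based on density) continuum model of toluene in place of the gas phase raises the barrier, counted from the separated molecules, by 1.1 kcal/mol.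

Where does the step lead? The step ends with a reaction energy that comes to -13.3 kcal/mol in electronic energy between the minima at the two ends of the path at ωB97M-V/def2-TZVP//B3LYP-D3(BJ)/def2-SVP in the gas phase. I also get a reaction energy that comes to -4.6 kcal/mol in electronic energy between the minima at the two ends of the path at B3LYP-D3(BJ)/def2-SVP in the gas phase. The calculation adds a reaction energy that comes to -28.8 kcal/mol in electronic energy between the separate, relaxed molecules of the two sides at ωB97M-V/def2-TZVP//B3LYP-D3(BJ)/def2-SVP in the gas phase. The blind forecast of -27.0 kcal/mol for the reaction energy in electronic energy between the separate, relaxed molecules of the two sides at ωB97M-V/def2-TZVP//B3LYP-D3(BJ)/def2-SVP in the gas phase proved 1.8 kcal/mol too high, which counts as a hit.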